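Note to self on this pair of hydrogen shifts, starting from the drawing. The reactant of the ZZ-alkenes path is `C[C@H:7](c1cccc([N+](=O)[O-])c1)/[CH:6]=[CH:4]\[CH:1]=[CH2:5]`. C7 is the saturated carbon: it carries a methyl group, a meta-nitrophenyl ring, the hydrogen H7 and the chain through C6. C6 is joined by a double bond to C4, C4 is joined to C1, and C1 has a double bond to the methylene end C5. As drawn, C7 and C1 stand cis across the C6-C4 double bond. The reactant of the EZ-alkenes path, `C[C@@H:7](c1cccc([N+](=O)[O-])c1)/[CH:6]=[CH:4]\[CH:1]=[CH2:5]`, has the same connections and the opposite handedness at C7. The two are mirror images, and either enantiomer can take either path.

The bond changes are identical on both paths. H7 leaves C7 and lands on C5: the H7-C7 bond breaks and the H7-C5 bond forms. Along the chain, C7-C6 rises to a double bond, C6-C4 drops to a single bond, C4-C1 rises to a double bond and C1-C5 drops to a single bond. The fork lies in the product. The ZZ-alkenes path ends in `[CH3:5]/[CH:1]=[CH:4]\[CH:6]=[C:7](\C)c1cccc([N+](=O)[O-])c1` and the EZ-alkenes path ends in `[CH3:5]/[CH:1]=[CH:4]\[CH:6]=[C:7](/C)c1cccc([N+](=O)[O-])c1`. These two differ at the new C7-C6 double bond, where the methyl group and the aryl ring swap places.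

The forecaster reasoned that the whole difference would lie in the transition states. It pictured one group on C7 turned inward over the forming ring and the other turned outward into free space. The forecaster expected the methyl group to go inward on the EZ-alkenes path, with the aryl ring outward. On the ZZ-alkenes path the aryl ring would have to go inward, where the forecaster mistakenly thought its ortho hydrogens would collide with the hydrogen on C4, which in fact points outward, away from the forming ring. The forecaster judged that a flat aryl ring would sit worse in that inside position than a methyl group. The forecaster expected that the EZ-alkenes path would have the lower barrier.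

What follows is electronic energy at ωB97M-V/def2-TZVP on geometries from B3LYP-D3(BJ)/def2-SVP in the gas phase, with each barrier counted from the reactant at its lowest located minimum, wherever nothing else is named. The blind forecast that the EZ-alkenes path would have the lower barrier does not hold: the barrier in electronic energy above the reactant at its lowest located minimum at ωB97M-V/def2-TZVP//B3LYP-D3(BJ)/def2-SVP in the gas phase on the EZ-alkenes path, 37.2 kcal/mol, and that on the ZZ-alkenes path, 38.1 kcal/mol, are about the same.

Next, the geometry of the two saddle points, with H7 on its way between C7 and C5. H7-C5 at the EZ-alkenes transition state, 1.43 Å, and H7-C7, 1.43 Å, are about the same. The other saddle point has its own pair of distances: H7-C5 at the ZZ-alkenes transition state, 1.44 Å, and H7-C7, 1.45 Å, are about the same. How far each bond has come needs a convention: by bond order is meant the Wiberg bond order in the IAO basis, at B3LYP-D3(BJ)/def2-SVP. Read that way, at the EZ-alkenes transition state, H7-C7 and H7-C5 are about equally far along. Turning to the other path, at the ZZ-alkenes transition state, H7-C7 and H7-C5 are about equally far along. As for the place of the saddle point along each path, the transition state is central in both paths. Side by side, the two paths are about the same in the H7-C5 distance, the H7-C7 distance, the share of its change in bond order that H7-C5 has made and the share of its change in bond order that H7-C7 has made, all at the transition state.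

At the product end, the reaction energy in electronic energy between the reactant and the product, each at its lowest located minimum at ωB97M-V/def2-TZVP//B3LYP-D3(BJ)/def2-SVP in the gas phase on the EZ-alkenes path, -4.6 kcal/mol, and that on the ZZ-alkenes path, -4.6 kcal/mol, are about the same.

How far apart do the two barriers stand? The barrier in electronic energy above the reactant at its lowest located minimum at ωB97M-V/def2-TZVP//B3LYP-D3(BJ)/def2-SVP in the gas phase of the ZZ-alkenes path and that of the EZ-alkenes path lie 0.9 kcal/mol apart, which counts as about the same. The EZ-alkenes path and the ZZ-alkenes path lie too close to name a winner. For comparison, the barrier in electronic energy above the reactant at its lowest located minimum at B3LYP-D3(BJ)/def2-SVP in the gas phase on the EZ-alkenes path, 32.7 kcal/mol, and that on the ZZ-alkenes path, 33.5 kcal/mol, are about the same.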